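The moving part of molecule A, `[c:4]1(ccccc1)-[c:9]1ccc[cH:10][c:2]1-[c:5]1[cH:3]ccc[c:1]1/[CH:7]=N/N[C@H]1C[C@@H](C(=O)O)CNC1`, is the C5-C2 bond, the single link between two of its benzene rings. The step, each time, is a rotation around the bond between two aromatic rings, by way of the flat form. In this molecule a third benzene ring hangs from the C9-C4 bond, and C7 begins a chain of two nitrogen atoms that runs straight to a piperidine ring carrying a carboxylic acid. Behind energies and geometries stands a neural network potential named OrbMol v2. Next to the axis of molecule A, C9 bears an aryl ring, C10 bears a hydrogen, C1 bears an alkene or imine carbon and C3 bears a hydrogen. Going through the plane brings C1 of molecule A past C10 and C3 past C9. Of the four substituents, the two that are not hydrogen are both carbon groups, and they sit on opposite edges of the passage.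

Molecule B, `c1(c[c:18](F)[c:19](-[c:17]2[cH:15]cs[c:13]2/[CH:14]=N/NC[C@@H]2CNC[C@@H](C2)C(=O)O)[cH:16]c1)F`, turns about C17-C19, which joins a thiophene ring to a benzene ring with two fluorine atoms. Its hydrazone chain starts at C14 and reaches the same kind of piperidine ring through a methylene group. Of the four atoms beside the axis of molecule B, C15 bears a hydrogen, C13 bears an alkene or imine carbon, C16 bears a hydrogen and C18 bears a fluorine. Going through the plane brings C13 of molecule B past C16 and C15 past C18. Here again the two substituents other than hydrogen lie on opposite edges, and one of them is now a single fluorine atom in place of a ring.

Molecule C, `c1(OC)c[c:21](-[n:23]2c(=O)n([cH:25][c:24]2-[c:20]2[cH:22]cc(c[c:27]2F)F)C(C)=O)cc(c1OC)OC`, turns about C24-C20, which joins an imidazolone ring to a benzene ring with two fluorine atoms. The imidazolone holds an acetyl group on its other nitrogen, and the C21-N23 bond ties it to a benzene ring with three methoxy groups. Around C24-C20 of molecule C, C27 bears a fluorine, C22 bears a hydrogen, N23 bears an aryl ring and C25 bears a hydrogen. In the flat form of molecule C N23 lines up with C22, and C25 with C27. The same pattern holds, with an aryl ring on one edge and a fluorine atom on the other.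

How do the barriers rank across the set, given these three pairings of edges? Barriers start from the starting form, in gas-phase electronic energy. The computation shows a saddle point 3.5 kcal/mol above the start for molecule C and a climb of 9.0 kcal/mol to the saddle point for molecule B. It also gives a climb of 18.0 kcal/mol to the saddle point for molecule A. Each barrier comes from one starting conformer only. The end minus the start of molecule C comes to 0.1 kcal/mol, and the two count as level. The step of molecule B ends 1.1 kcal/mol above its start. The end minus the start of molecule A comes to 0.2 kcal/mol, and the two count as level. The barriers rise in the order molecule C, molecule B, molecule A.

The twist of one ring against the other of molecule A reads 3° in the transition state, against about 70° in the first minimum and about 75° in the second minimum. Where C1 of molecule A passes C10, H7···H10 closes to 2.03 Å in the transition structure. A turn about C7-C1 of molecule A comes with the motion, and a turn about C9-C4 of molecule A comes with the motion. Molecule A thus has two companion bonds, one on each ring of the axis. A single saddle point was computed for each molecule, and more may exist. The twist about C17-C19 of molecule B moves from about 50° through 9° at the saddle point to about 55°. On the edge where C13 of molecule B faces C16, the closest contact at the transition state is H14···H16 at 1.96 Å. The group joined through C14-C13 of molecule B turns as well. Molecule B has one companion bond, on the thiophene side. The potential aims to copy ωB97M-V with def2-TZVPD. The angle between the two ring planes of molecule C is about 40° in the first minimum, 0° at the saddle and about 40° in the second minimum. On the edge where N23 of molecule C faces C22, the closest contact at the transition state is C21···H22 at 2.28 Å. A turn about C21-N23 of molecule C comes with the motion. Molecule C also has one companion bond, on the imidazolone side. These molecules differ in more than the groups beside the axis.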